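`COC(=O)[C:1]1=[CH:9][C@H:6]2[O:10][C:11](=O)[C@@H:4]1[C:7](C)=[C:5]2OC`

We begin with what is on the board. C1 carries the ester group and is double-bonded to C9, which carries a hydrogen and is joined to the bridgehead C6. C5 carries the methoxy group, C7 carries the methyl group, and C5 and C7 share the other carbon-carbon double bond. C4 is the second bridgehead, bonded to C1 and to C7. Spanning C4 and C6 we see a two-atom bridge: the carbonyl carbon C11 on C4, and O10 on C6. We write the whole step out: `COC(=O)[C:1]1=[CH:9][C@H:6]2[O:10][C:11](=O)[C@@H:4]1[C:7](C)=[C:5]2OC>>COC(=O)[c:1]1[cH:9][cH:6][c:5](OC)[c:7](C)[cH:4]1.O=[C:11]=[O:10]`.

As drawn, from left to right, this step is a retro-Diels-Alder loss of carbon dioxide from the bicyclic adduct of a 2-pyrone and an alkyne.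

Reading across the arrow, two bonds break, C4-C11 and C6-O10. C11 and O10 leave as carbon dioxide. The six carbons C1, C9, C6, C5, C7 and C4 stay in one ring, and that ring is now a benzene ring.

The forecaster reasoned that the benzene ring and the very stable carbon dioxide molecule would each contribute heavily to the driving force. It concluded that the step should be strongly downhill with no compensating penalty. The forecaster expected a moderate barrier for a concerted pericyclic step. It reasoned that the saddle point would already enjoy a large part of the stabilization of the new ring. The forecaster thought that the methoxy group on C5 and the ester group on C1 would act as a push-pull pair and would accelerate the step.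

How high is the climb? Before we write a figure, one convention: barriers are counted from the reactant at its lowest located minimum; unless something else is named they are given in electronic energy, in the gas phase, at ωB97M-V/def2-TZVP//B3LYP-D3(BJ)/def2-SVP. The calculation finds a barrier in electronic energy above the reactant at its lowest located minimum at ωB97M-V/def2-TZVP//B3LYP-D3(BJ)/def2-SVP in the gas phase that comes to 20.5 kcal/mol. For the barrier, the blind forecast of 26.0 kcal/mol for the barrier in electronic energy above the reactant at its lowest located minimum at ωB97M-V/def2-TZVP//B3LYP-D3(BJ)/def2-SVP in the gas phase was 5.5 kcal/mol too high.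

Now we ask where the count begins. The minimum at the reactant end of the path is a starting point of its own, and from it the computed path has a barrier in electronic energy above the minimum at the reactant end of the path at ωB97M-V/def2-TZVP//B3LYP-D3(BJ)/def2-SVP in the gas phase that comes to 20.2 kcal/mol.

Next we keep the geometries and swap the method. On the geometries optimised at B3LYP-D3(BJ)/def2-SVP, the saddle point's and those of the minima on both sides, the barrier in electronic energy above the reactant at its lowest located minimum in the gas phase comes to 15.2 kcal/mol at B3LYP-D3(BJ)/def2-SVP, 20.8 kcal/mol at M06-2X/6-311+G(d,p), 21.0 kcal/mol at M06-2X/def2-TZVP and 20.5 kcal/mol at ωB97M-V/def2-TZVP. As a shift, set against B3LYP-D3(BJ)/def2-SVP, M06-2X/6-311+G(d,p)//B3LYP-D3(BJ)/def2-SVP raises the barrier, counted from the reactant at its lowest located minimum, by 5.6 kcal/mol, both in electronic energy in the gas phase. Likewise, set against B3LYP-D3(BJ)/def2-SVP, M06-2X/def2-TZVP//B3LYP-D3(BJ)/def2-SVP raises the barrier, counted from the reactant at its lowest located minimum, by 5.8 kcal/mol, both in electronic energy in the gas phase.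

We add the continuum models last. Going from the gas phase to a conductor-like polarizable continuum model of acetonitrile at B3LYP-D3(BJ)/def2-SVP, in electronic energy, lowers the barrier, counted from the reactant at its lowest located minimum, by 1.6 kcal/mol, and going from the gas phase to the SMD (solvation model based on density) continuum model of acetonitrile at B3LYP-D3(BJ)/def2-SVP, in electronic energy, lowers the barrier, counted from the reactant at its lowest located minimum, by 1.5 kcal/mol. Now the other solvent. Going from the gas phase to a conductor-like polarizable continuum model of toluene at B3LYP-D3(BJ)/def2-SVP, in electronic energy, moves the barrier, counted from the reactant at its lowest located minimum, by 0.8 kcal/mol, which counts as about the same, and going from the gas phase to the SMD (solvation model based on density) continuum model of toluene at B3LYP-D3(BJ)/def2-SVP, in electronic energy, moves the barrier, counted from the reactant at its lowest located minimum, by 0.7 kcal/mol, which counts as about the same.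

Where does the step lead? The path ends with a -51.2 kcal/mol reaction energy in electronic energy between the minima at the two ends of the path at ωB97M-V/def2-TZVP//B3LYP-D3(BJ)/def2-SVP in the gas phase. The geometry's own method gives a -56.2 kcal/mol reaction energy in electronic energy between the minima at the two ends of the path at B3LYP-D3(BJ)/def2-SVP in the gas phase. The step also has a -47.6 kcal/mol reaction energy in electronic energy between the separate, relaxed molecules of the two sides at ωB97M-V/def2-TZVP//B3LYP-D3(BJ)/def2-SVP in the gas phase. The blind forecast of -46.0 kcal/mol for the reaction energy in electronic energy between the separate, relaxed molecules of the two sides at ωB97M-V/def2-TZVP//B3LYP-D3(BJ)/def2-SVP in the gas phase was 1.6 kcal/mol too high, which counts as a hit.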